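Bonds to make: from `C[C:7]#[N+:9][O-:3]` and `CC[C:8]#[C:4]C` I need one new bond at C7 and one new bond at O3, and each has to land on C4 or C8. I read the drawing. C7 carries a methyl group and is triple-bonded to N9. N9 is bonded to O3. The drawing puts a formal positive charge on N9 and a formal negative charge on O3. C4 and C8 are joined by a triple bond. C4 bears a methyl group. C8 bears an ethyl group. Those two carbons are different, and that gives me a fork.

I write one pairing down: `C[C:7]#[N+:9][O-:3].CC[C:8]#[C:4]C>>CC[c:8]1[c:7](C)[n:9][o:3][c:4]1C`. Here C7-C8 forms and O3-C4 forms. The product is `CC[c:8]1[c:7](C)[n:9][o:3][c:4]1C`, with the ethyl group on the ring carbon bonded to C7. I call this path 2. The rival pairing is `C[C:7]#[N+:9][O-:3].CC[C:8]#[C:4]C>>CC[c:8]1[o:3][n:9][c:7](C)[c:4]1C`. Here C7-C4 forms and O3-C8 forms. The product is `CC[c:8]1[o:3][n:9][c:7](C)[c:4]1C`, with the ethyl group on the ring carbon bonded to O3. I call this path 1. The two products are isomers. Each is a five-membered ring holding O3, N9, C7, C4 and C8, and each carries two methyl groups and one ethyl group. No bond breaks outright in either drawing.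

I set my questions now. How far apart are the reacting atoms at each transition state? How high is each barrier? Can I tell the two paths apart at all? What separates the two transition states?

I follow path 2. The reacting atoms form a ring of five atoms at its transition state. The optimised structure has 2.24 Å for C7-C8 and 2.36 Å for O3-C4 at the transition state of path 2. I note those distances and turn to path 1, where the reacting atoms again form a ring of five atoms. Its saddle point shows 2.25 Å for C7-C4 and 2.34 Å for O3-C8 at the transition state of path 1.

Now the heights. I fix the ground rules: the level is ωB97M-V/def2-TZVP//B3LYP-D3(BJ)/def2-SVP in the gas phase, the energies are given in electronic energy and a barrier is counted from the separated molecules, unless something else is named. In the calculation, the barrier in electronic energy above the separated molecules at ωB97M-V/def2-TZVP//B3LYP-D3(BJ)/def2-SVP in the gas phase on path 2, 17.1 kcal/mol, and that on path 1, 17.5 kcal/mol, are about the same. I write the gap down as well. The barrier in electronic energy above the separated molecules at ωB97M-V/def2-TZVP//B3LYP-D3(BJ)/def2-SVP in the gas phase of path 1 and that of path 2 lie 0.4 kcal/mol apart, which counts as about the same. Can I name one path? Path 2 and path 1 lie too close to name a winner.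

I look at the product side next, where the two rings differ in the place of the ethyl group. The reaction energy in electronic energy between the separate, relaxed molecules of the two sides at ωB97M-V/def2-TZVP//B3LYP-D3(BJ)/def2-SVP in the gas phase on path 2, -82.9 kcal/mol, and that on path 1, -82.8 kcal/mol, are about the same.

Back to the transition states, and to what separates them. I fix my terms for progress and charge: bond orders are Wiberg bond orders in the IAO basis and charges are IAO charges, at B3LYP-D3(BJ)/def2-SVP. Where do the saddle points stand along the paths? The transition state is early in both paths. How do the two new bonds of path 1 stand against each other? C7-C4 and O3-C8 are about equally far along at the transition state of path 1.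

Charges come next. I start with the two atoms of the chain that make the new bonds. The two paths are about the same in the charge on C7 and the charge on O3, all at the transition state. That leaves the carbons of the former triple bond, the atoms that carry the methyl and ethyl groups. Path 2 shows -0.10 e on C8 at the transition state of path 2 and -0.01 e on C4. Path 1 shows -0.10 e on C4 at the transition state of path 1 and -0.01 e on C8.

I take one last look at the barriers: the barrier in electronic energy above the separated molecules at B3LYP-D3(BJ)/def2-SVP in the gas phase on path 2, 13.1 kcal/mol, and that on path 1, 13.5 kcal/mol, are about the same.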